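`C/[N+:1]([CH2-:8])=[CH:7]/[C:5](C)=O.CO[CH:3]=[CH2:6]`

What does the group on C3 do to this reaction, to its barrier and to the two new bonds at the transition state?

Let us put the methoxy member on the board: `C/[N+:1]([CH2-:8])=[CH:7]/[C:5](C)=O.CO[CH:3]=[CH2:6]>>CO[C@H:3]1[C@@H:7]([C:5](C)=O)[N:1](C)[CH2:8][CH2:6]1`. In the nitro member the partner `C/[N+:1]([CH2-:8])=[CH:7]/[C:5](C)=O` stays as it is, and the alkene is `O=[N+]([O-])[CH:3]=[CH2:6]`. As drawn, N1 carries the positive charge and C8 the negative one, and C7 bears a carbonyl group. The methoxy group and the nitro group both stand on C3, and that is the one place where the two members differ. C3 is itself a reacting atom: it gains a bond. C7-C3 forms and C8-C6 forms in the same step, and C3-C6 and N1-C7 each drop to a single bond. We read a five-membered ring in the product `CO[C@@H]1CCN(C)[C@@H]1C(C)=O`.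

Two questions go on the board. How high is the barrier with each group? Does the group reach only the bond at C3, or C8-C6 at the other alkene carbon too?

We need energies now. The setting, unless another is named: electronic energy, ωB97M-V/def2-TZVP//B3LYP-D3(BJ)/def2-SVP, the gas phase, with a barrier measured from the separated molecules. Each member's transition state is the exo one; the endo paths are not compared here. In the calculation, from the nitro member to the methoxy member the barrier in electronic energy above the separated molecules at ωB97M-V/def2-TZVP//B3LYP-D3(BJ)/def2-SVP in the gas phase goes up by 8.1 kcal/mol, from -0.9 kcal/mol to 7.2 kcal/mol.

Now we look at each transition state. We begin at the bond that touches the substituted carbon, C7-C3. The methoxy member shows a C7-C3 distance of 2.75 Å at the transition state of the methoxy member, and the nitro member shows a C7-C3 distance of 2.72 Å at the transition state of the nitro member. Then we cross to the other alkene carbon and ask about C8-C6. In the optimised structures, C8-C6 at the transition state of the methoxy member, 2.05 Å, is shorter than that bond at the transition state of the nitro member, 2.28 Å.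

Distances are one view, and bond orders are another: the bond orders are of Wiberg's kind, in the IAO basis, at B3LYP-D3(BJ)/def2-SVP. Which of the two new bonds has come further in each member? At the transition state of the methoxy member, C8-C6 is further along than C7-C3, and at the transition state of the nitro member, C8-C6 is further along than C7-C3. What share of their change have the two reached? The mean share of their change in bond order that the two forming bonds have made at the transition state of the methoxy member, 32%, is larger than that at the transition state of the nitro member, 23%, and the transition state is early in both members. How evenly do the two bonds change? At these two saddle points, the synchronicity at the transition state of the methoxy member, 0.56, is smaller than that at the transition state of the nitro member, 0.64.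

We walk on to the products. At the product end, the reaction energy in electronic energy between the separate, relaxed molecules of the two sides at ωB97M-V/def2-TZVP//B3LYP-D3(BJ)/def2-SVP in the gas phase for the nitro member, -58.1 kcal/mol, is lower than that for the methoxy member, -53.4 kcal/mol.

How does the barrier in this pair go with the C8-C6 distance at the transition state?

In this pair the lower barrier in electronic energy above the separated molecules at ωB97M-V/def2-TZVP//B3LYP-D3(BJ)/def2-SVP in the gas phase goes with the longer C8-C6 distance at the transition state.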